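How far has each bond come at the transition state of the step in front of you? Here it is, as drawn: `C[N+:2](=[CH2:1])[CH-:7]/[C:6](C)=[C:9](/C(F)(F)F)[CH3:4]>>C[N:2]([CH3:1])/[CH:7]=[C:6](/C)[C:9](C(F)(F)F)=[CH2:4]`. As drawn, from left to right, this step is a [1,6] shift of hydrogen from a methyl group, cis to the dipole on the far carbon of the vinyl group, to the methylene end of a vinyl azomethine ylide, giving an N-methyl-1-aminodiene.

Read the left side with me. N2 carries a methyl group and is joined to C1 and C7; it bears the formal positive charge, and C7 bears the formal negative one. C7 is joined to C6, which carries a methyl group of its own. C6 is double-bonded to C9, and C9 holds the trifluoromethyl group and the methyl carbon C4. What has to happen? H4 moves from C4 to C1: H4-C4 breaks and H4-C1 forms. Now read the right side. C4-C9 rises to a double bond, and so does C6-C7. C9-C6 drops to a single bond, and N2-C1 drops to a single bond too. Both formal charges are gone.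

Where do the two bonds to H4 begin and end? You start with H4-C4 at 1.12 Å at the reactant end of the path, and you end with H4-C1 at 1.11 Å at the product end of the path. What lies between? The optimised structure has H4-C1 at 1.52 Å and H4-C4 at 1.27 Å at the transition state.

Now a measure of progress. Bond orders are Wiberg bond orders in the IAO basis and charges are IAO charges, at B3LYP-D3(BJ)/def2-SVP. At the saddle point you find a bond order of 0.34 for H4-C1 at the transition state and a bond order of 0.59 for H4-C4. Which of the two has come further? H4-C1 has covered 33% of the way to its product bond order, and H4-C4 has covered 34% of the way to its product bond order. Put as a verdict, H4-C4 and H4-C1 are about equally far along at the transition state. And the bonds of the carbon chain and the nitrogen? The same saddle point has a bond order of 1.26 for C4-C9 at the transition state and a bond order of 1.42 for C6-C7. Beside them stand a bond order of 1.38 for C9-C6 and a bond order of 1.26 for N2-C1. Where on the path are you here? The transition state is early, and along the path the bonds change in one stage.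

What charge does H4 carry as it moves? You begin with H4 with a charge of 0.12 e at the reactant end of the path, and the saddle point has H4 with a charge of 0.13 e at the transition state.

How high is the climb? Energies are given in free energy (low modes after Grimme, 1 M) at ωB97M-V/def2-TZVP//B3LYP-D3(BJ)/def2-SVP in the gas phase and a barrier is counted from the minimum at the reactant end of the path, unless something else is named. The climb comes out as a 5.5 kcal/mol barrier at ωB97M-V/def2-TZVP//B3LYP-D3(BJ)/def2-SVP in the gas phase, in free energy (low modes after Grimme, 1 M), above the minimum at the reactant end of the path. And where does the step end? The path closes with a -23.0 kcal/mol reaction energy at ωB97M-V/def2-TZVP//B3LYP-D3(BJ)/def2-SVP in the gas phase, in free energy (low modes after Grimme, 1 M), between the minima at the two ends of the path.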